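`COC[CH2:9]/[CH:1]=[CH:3]\[CH:11]=[CH:6]/[CH:4]=[CH2:2]`

The question is what exchanging the methoxymethyl group on C9 for a 4-fluorophenyl ring does to the barrier of a hydrogen shift along a triene. The answer starts from the drawn structures. In `[CH2:2]=[CH:4]/[CH:6]=[CH:11]\[CH:3]=[CH:1]/[CH2:9]COC` and in `[CH2:2]=[CH:4]/[CH:6]=[CH:11]\[CH:3]=[CH:1]/[CH2:9]c1ccc(F)cc1` alike, C9 is a saturated carbon that bears H9, the varied group and the triene chain, which runs from C1 through C3, C11, C6 and C4 to the terminal methylene carbon C2. The varied group sits directly on C9, an atom that loses a bond. In the methoxymethyl member, C9 carries a saturated carbon that bears the ether oxygen; in the 4-fluorophenyl member, it carries a ring carbon. H9-C9 breaks and H9-C2 forms. C9-C1, C3-C11 and C6-C4 rise to double bonds, and C1-C3, C11-C6 and C4-C2 drop to single bonds.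

The forecaster reasoned that C9 would take on unsaturated character as it gave up H9. It reasoned that the aryl ring would overlap with this developing system and spread the electron density over the ring. The forecaster thought the benzylic carbon-hydrogen bond would be easier to stretch than an ordinary alkyl one. The forecaster judged that the methoxymethyl group would act as a plain alkyl substituent. The forecaster expected the 4-fluorophenyl member to have the lower barrier and gave a figure for the gap.

Throughout, energies are given in electronic energy at ωB97M-V/def2-TZVP//B3LYP-D3(BJ)/def2-SVP in the gas phase, unless something else is named, and a barrier is counted from the reactant at its lowest located minimum. The blind forecast that the 4-fluorophenyl member would have the lower barrier holds: the barrier in electronic energy above the reactant at its lowest located minimum at ωB97M-V/def2-TZVP//B3LYP-D3(BJ)/def2-SVP in the gas phase for the methoxymethyl member, 26.4 kcal/mol, is higher than that for the 4-fluorophenyl member, 25.2 kcal/mol. On the size of the gap, the blind forecast of 3.0 kcal/mol for the gap by which the 4-fluorophenyl member would lie below the other, both barriers taken in electronic energy above the reactant at its lowest located minimum at ωB97M-V/def2-TZVP//B3LYP-D3(BJ)/def2-SVP in the gas phase, came out 1.8 kcal/mol too large, which counts as a hit. Counted between the members in the calculation, the barrier in electronic energy above the reactant at its lowest located minimum at ωB97M-V/def2-TZVP//B3LYP-D3(BJ)/def2-SVP in the gas phase of the methoxymethyl member lies 1.2 kcal/mol above that of the 4-fluorophenyl member.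

The group stands on C9. The next thing to ask about is the hydrogen between C9 and C2: the bond H9-C9 that breaks, then the bond H9-C2 that forms. In the optimised structures, H9-C2 at the transition state of the methoxymethyl member, 1.38 Å, and H9-C9, 1.36 Å, are about the same, and H9-C9 at the transition state of the 4-fluorophenyl member, 1.33 Å, is shorter than H9-C2, 1.41 Å. How far each bond has come is the following question, and the bond orders are of Wiberg's kind, in the IAO basis, at B3LYP-D3(BJ)/def2-SVP. H9-C9 and H9-C2 are about equally far along at the transition state of the methoxymethyl member, and H9-C9 and H9-C2 are about equally far along at the transition state of the 4-fluorophenyl member. On the position along the path, the transition state is central in both members. Side by side, the two members are about the same in the H9-C2 distance, the H9-C9 distance, the share of its change in bond order that H9-C2 has made and the share of its change in bond order that H9-C9 has made, all at the transition state.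

Where the step ends comes next: the reaction energy in electronic energy between the separate, relaxed molecules of the two sides at ωB97M-V/def2-TZVP//B3LYP-D3(BJ)/def2-SVP in the gas phase for the 4-fluorophenyl member, -4.7 kcal/mol, is lower than that for the methoxymethyl member, -3.0 kcal/mol. The geometry's own level closes the comparison: the barrier in electronic energy above the reactant at its lowest located minimum at B3LYP-D3(BJ)/def2-SVP in the gas phase for the 4-fluorophenyl member, 18.2 kcal/mol, is lower than that for the methoxymethyl member, 19.9 kcal/mol.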